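`CC[n:4]1[n:2][c:6](-c2ccccc2Cl)[o:3][c:9]1=O`

An ethyl group sits on N4, a phenyl ring with an ortho chlorine sits on C6, and the carbonyl carbon C9 lies between N4 and O3: `CC[n:4]1[n:2][c:6](-c2ccccc2Cl)[o:3][c:9]1=O>>CC[N-:4][N+:2]#[C:6]c1ccccc1Cl.O=[C:9]=[O:3]`. The reactant is a five-membered ring with a carbonyl group in it. Two ring bonds must break, C6-O3 and N4-C9, and O3 leaves with C9 as carbon dioxide. The step drawn here, read from left to right, is a loss of carbon dioxide from a 1,3,4-oxadiazol-2(3H)-one to a nitrile imine.

What has to be known about this step? Two things: how high its saddle point lies, and where it ends. The forecaster reasoned that the strong double bonds of carbon dioxide would repay much of the cost of opening the ring. It judged the nitrile imine a high-energy dipole, so it expected the reaction to be uphill. The saddle point should lie somewhat above the products.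

Before any number can answer, the terms of the count must be fixed. The level is ωB97M-V/def2-TZVP//B3LYP-D3(BJ)/def2-SVP in the gas phase and the energies are given in electronic energy, unless something else is named; a barrier is counted from the reactant at its lowest located minimum. How high, then, is the saddle point? The calculation finds a 57.2 kcal/mol barrier in electronic energy above the reactant at its lowest located minimum at ωB97M-V/def2-TZVP//B3LYP-D3(BJ)/def2-SVP in the gas phase. The blind forecast of 42.0 kcal/mol for the barrier in electronic energy above the reactant at its lowest located minimum at ωB97M-V/def2-TZVP//B3LYP-D3(BJ)/def2-SVP in the gas phase was 15.2 kcal/mol too low.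

Is the bare electronic figure the only barrier worth quoting? Its companions need checking one kind at a time. Zero-point energy comes first, with a 54.2 kcal/mol barrier in electronic energy with zero-point energy above the reactant at its lowest located minimum at ωB97M-V/def2-TZVP//B3LYP-D3(BJ)/def2-SVP in the gas phase. Enthalpy is next, with a 54.8 kcal/mol barrier in enthalpy above the reactant at its lowest located minimum at ωB97M-V/def2-TZVP//B3LYP-D3(BJ)/def2-SVP in the gas phase.

What of free energy? The free energy of activation is the difference in free energy between the saddle point and the reactant, the quantity that governs the rate of the step. For this step the calculation has a 52.9 kcal/mol barrier in free energy (harmonic, 1 atm) above the reactant at its lowest located minimum at ωB97M-V/def2-TZVP//B3LYP-D3(BJ)/def2-SVP in the gas phase. Do the low modes alter that? Their treatment brings a 53.4 kcal/mol barrier in free energy (low modes after Grimme, 1 atm) above the reactant at its lowest located minimum at ωB97M-V/def2-TZVP//B3LYP-D3(BJ)/def2-SVP in the gas phase. And the standard state? That question brings in a 52.9 kcal/mol barrier in free energy (harmonic, 1 M) above the reactant at its lowest located minimum at ωB97M-V/def2-TZVP//B3LYP-D3(BJ)/def2-SVP in the gas phase, and beside it a 53.4 kcal/mol barrier in free energy (low modes after Grimme, 1 M) above the reactant at its lowest located minimum at ωB97M-V/def2-TZVP//B3LYP-D3(BJ)/def2-SVP in the gas phase.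

From where does the count begin? The minimum at the reactant end of the path is a starting point of its own, and counted from it the climb stands as a 57.2 kcal/mol barrier in electronic energy above the minimum at the reactant end of the path at ωB97M-V/def2-TZVP//B3LYP-D3(BJ)/def2-SVP in the gas phase.

Where does the step lead? The path ends with a reaction energy in electronic energy between the minima at the two ends of the path at ωB97M-V/def2-TZVP//B3LYP-D3(BJ)/def2-SVP in the gas phase that comes to 45.7 kcal/mol. A second level offers a reaction energy in electronic energy between the minima at the two ends of the path at B3LYP-D3(BJ)/def2-SVP in the gas phase that comes to 39.2 kcal/mol. The separate molecules give a reaction energy in electronic energy between the separate, relaxed molecules of the two sides at ωB97M-V/def2-TZVP//B3LYP-D3(BJ)/def2-SVP in the gas phase that comes to 50.4 kcal/mol. The blind forecast of 28.0 kcal/mol for the reaction energy in electronic energy between the separate, relaxed molecules of the two sides at ωB97M-V/def2-TZVP//B3LYP-D3(BJ)/def2-SVP in the gas phase was 22.4 kcal/mol too low.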